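The forecaster saw only the drawn structures, the list of bonds that change, the level of theory and the medium; no energy, length or bond order of the calculation was available to it. The step reads `C=C1N(C)[C:3]1=[O:6].[H][H]>>C=C1N(C)[CH:3]1[OH:6]`. For the names used below, partner A is `[H][H]`, which bears Ha and Hb, and partner B is `C=C1[C:3](=[O:6])N1C`, which bears C3 and O6. In the drawing of partner B, C3 is a ring carbon that carries O6 by a double bond, and it is joined to the methylated nitrogen and to the carbon that bears the exocyclic methylene group. C3-Ha forms, O6-Hb forms and Hb-Ha breaks, while C3-O6 drops to a single bond. The reacting atoms form a ring of four atoms at the saddle point.

The forecaster reasoned that such a four-centre arrangement would offer poor overlap between the breaking bond and the new ones. It expected the climb to be among the steepest of single-step additions. The forecaster thought that donation from the nitrogen lone pair would make the carbonyl carbon harder to attack. It also expected the small ring to weaken that donation, and it expected the change of the carbonyl carbon to a tetrahedral centre to ease the climb somewhat. The methylene group was thought to be a spectator. On geometry, the forecaster pictured the bond between the two hydrogen atoms as strongly stretched while the new bonds would still be undeveloped. The bond from carbon to hydrogen should then still be long at the saddle point. From this the forecaster concluded that the transition state would be late.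

Geometry comes first. The optimised saddle point has C3-Ha measuring 1.99 Å at the transition state, against C3-Ha measuring 1.11 Å at the product end of the path. On this distance, the blind forecast of 1.48 Å for C3-Ha at the transition state is 0.51 Å shorter than the calculated value. The bond within partner A starts with Hb-Ha measuring 0.76 Å at the reactant end of the path, and the saddle point shows Hb-Ha measuring 1.30 Å at the transition state. The forecast of 1.08 Å for Hb-Ha is 0.22 Å shorter than the calculated value. The third changing bond appears with O6-Hb measuring 1.10 Å. The motion across the saddle point belongs to a single imaginary frequency of 1836i cm-1, and Hb-Ha makes up 68% of the stretching of the three forming and breaking bonds in the imaginary mode.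

The energy is the next question; energies are given in electronic energy at ωB97M-V/def2-TZVP//B3LYP-D3(BJ)/def2-SVP in the gas phase, unless something else is named, and a barrier is counted from the complex of the two partners. Counted from the separated molecules, the 47.4 kcal/mol of electronic energy to distort partner A, the 15.7 kcal/mol of electronic energy to distort partner B and the electronic interaction energy of 7.0 kcal/mol between them add up to the barrier of 70.1 kcal/mol in electronic energy above the separated molecules at B3LYP-D3(BJ)/def2-SVP in the gas phase. From the complex, the calculation finds a 73.1 kcal/mol barrier in electronic energy above the complex of the two partners at ωB97M-V/def2-TZVP//B3LYP-D3(BJ)/def2-SVP in the gas phase. As to the height, the blind forecast of 70.0 kcal/mol for the barrier in electronic energy above the complex of the two partners at ωB97M-V/def2-TZVP//B3LYP-D3(BJ)/def2-SVP in the gas phase lies 3.1 kcal/mol under the calculated value. The two ends of the path are linked by a reaction energy in electronic energy between the minima at the two ends of the path at ωB97M-V/def2-TZVP//B3LYP-D3(BJ)/def2-SVP in the gas phase that comes to -21.7 kcal/mol.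

What remains is where the saddle point lies along the path. For this question, by bond order is meant the Wiberg bond order in the IAO basis, by charge the IAO charge, at B3LYP-D3(BJ)/def2-SVP. Bond by bond, C3-Ha has covered 24% of the way to its product bond order at the transition state, O6-Hb has covered 59% of the way to its product bond order and Hb-Ha has covered 71% of the way to its product bond order. O6-Hb is thus further along than the forecaster expected when it pictured the new bonds as still undeveloped. Over the set, the three forming and breaking bonds have made 52% of their change in bond order on average. Regarding position, the blind forecast that the transition state would be late does not hold: this is a central transition state.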